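`C[C:6](C)=[S+:7][O-:1].COC(=O)OC[C:4]#[CH:5]`

The ring to watch has five atoms: C4, C5, C6, S7, O1, and back to C4. The sulfine brings three of them, C6, S7 and O1; the alkyne brings two, C4 and C5. Here is the reaction as drawn: `C[C:6](C)=[S+:7][O-:1].COC(=O)OC[C:4]#[CH:5]>>COC(=O)OC[C:4]1=[CH:5][C:6](C)(C)[S:7][O:1]1`. The step drawn here, read from left to right, is a 1,3-dipolar cycloaddition of a sulfine (a thiocarbonyl oxide) to an alkyne.

Reading the left side: in the sulfine, C6 carries two methyl groups and a double bond to S7; S7 carries O1, with a formal plus on S7 and a formal minus on O1. In the alkyne, C5 is the terminal carbon, holding its hydrogen, and C4 is the inner carbon, holding the methylene that leads through oxygen to the methyl carbonate group. Reading the right side: C5 is now bonded to C6, and C4 to O1, so a ring closes through S7. Two bonds form, C6-C5 and O1-C4. C6-S7 drops to a single bond. C5-C4 is a triple bond on the left and a double bond inside the ring on the right. S7-O1 is drawn single on both sides, and the formal charges are gone from the drawing. The two methyl groups stay on C6, the carbonate arm stays on C4, and the hydrogen stays on C5.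

Two conventions for these notes. Unless something else is named, an energy here is an electronic energy at B3LYP-D3(BJ)/def2-SVP in the gas phase and a barrier is counted from the complex of the two partners. By bond order is meant the Wiberg bond order in the IAO basis, by charge the IAO charge.

Take C6-C5 and O1-C4: once 4% of the stretch of the path in which the bonds change lies behind, the electronic energy at B3LYP-D3(BJ)/def2-SVP in the gas phase has come to 10.7 kcal/mol above the complex of the two partners; C6-C5 measures 2.57 Å (bond order 0.07), O1-C4 measures 2.53 Å (0.06).

Where does the transition state lie? The transition state lies at 36% of the stretch of the path in which the bonds change.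

How high does the energy stand there? In the calculation, the climb comes out as an 18.9 kcal/mol barrier above the complex of the two partners, in electronic energy at B3LYP-D3(BJ)/def2-SVP in the gas phase. Beside it stands a 26.1 kcal/mol barrier above the complex of the two partners, in electronic energy at ωB97M-V/def2-TZVP//B3LYP-D3(BJ)/def2-SVP in the gas phase.

How far have the two forming bonds come at that saddle point? At the transition state the two forming bonds stand, on average, at 31% of their change in bond order; under 40% counts as early and over 60% as late, so it is early; the per cent of the stretch measures something else, the place on the way. Along the path the bonds change in one stage.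

Look again at C6-C5 and O1-C4: once 51% of the stretch of the path in which the bonds change lies behind, the electronic energy at B3LYP-D3(BJ)/def2-SVP in the gas phase has come to 14.5 kcal/mol above the complex of the two partners; C6-C5 measures 1.94 Å (bond order 0.63), O1-C4 measures 2.07 Å (0.45).

The path goes on beyond the point at 51% of that stretch: the energy there is still 69.0 kcal/mol above the minimum at the product end of the path. The calculation gives a reaction energy that comes to -54.5 kcal/mol between the minima at the two ends of the path, in electronic energy at B3LYP-D3(BJ)/def2-SVP in the gas phase. A basis as small as def2-SVP describes oxidised sulfur poorly. B3LYP-D3(BJ)/def2-SVP puts this step's reaction energy too low: on the same geometries ωB97M-V/def2-TZVP gives -45.7 kcal/mol.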